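Let us put the reaction on the board and read it: `C[Si](C)(C)[C@H:7]1[CH:2]=[C:8](C(F)(F)F)[O:4]1>>C[Si](C)(C)/[CH:7]=[CH:2]/[C:8](C(F)(F)F)=[O:4]`. The starting molecule is a four-membered ring holding one oxygen and one carbon-carbon double bond. Going round the ring, C7 is bonded to O4 and to C2, C2 is double-bonded to C8, and C8 is bonded to O4. C8 also carries the trifluoromethyl group, and C7 carries one hydrogen and the trimethylsilyl group. As drawn, O4-C7 breaks and the ring opens to a chain. C2-C7 rises to a double bond, O4-C8 rises to a double bond, and C8-C2 drops to a single bond.

Now the partner on the board: `Fc1cc(F)cc([C@@H:7]2[CH:2]=[C:8](C(F)(F)F)[O:4]2)c1`. The ring and the trifluoromethyl group on C8 stay as they were, and the group on C7 is now 3,5-difluorophenyl. The varied group therefore sits directly on C7, one end of the bond that breaks. In the trimethylsilyl member silicon is bonded directly to C7; in the 3,5-difluorophenyl member a ring carbon is. The two fluorines stand at the meta positions of that ring.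

Three questions go on the board. What does this swap do to the barrier? What does the transition state look like in each member? Where does each step end?

Before any energy, our convention: energies are given in electronic energy at ωB97M-V/def2-TZVP//B3LYP-D3(BJ)/def2-SVP in the gas phase, unless something else is named, and a barrier is counted from the reactant at its lowest located minimum. For the barrier, going from the trimethylsilyl member to the 3,5-difluorophenyl member lowers the barrier in electronic energy above the reactant at its lowest located minimum at ωB97M-V/def2-TZVP//B3LYP-D3(BJ)/def2-SVP in the gas phase by 7.3 kcal/mol, from 28.3 kcal/mol to 21.0 kcal/mol.

Now we look at each transition state, and the bond to ask about is O4-C7, the one that touches the varied group directly. By bond order is meant the Wiberg bond order in the IAO basis, at B3LYP-D3(BJ)/def2-SVP. How far has O4-C7 come in each member? Here the share of its change in bond order that O4-C7 has made at the transition state of the trimethylsilyl member, 47%, and that at the transition state of the 3,5-difluorophenyl member, 50%, are about the same. And how long is that bond at the saddle point? The optimised structures have O4-C7 measuring 2.02 Å at the transition state of the trimethylsilyl member and O4-C7 measuring 1.99 Å at the transition state of the 3,5-difluorophenyl member. As for the place of the saddle point on the path, the transition state is central in both members.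

Then the far end of each step, the open chain. Here the reaction energy in electronic energy between the separate, relaxed molecules of the two sides at ωB97M-V/def2-TZVP//B3LYP-D3(BJ)/def2-SVP in the gas phase for the trimethylsilyl member, -25.1 kcal/mol, is higher than that for the 3,5-difluorophenyl member, -26.9 kcal/mol.

Back to the two barriers, as a last look: the barrier in electronic energy above the reactant at its lowest located minimum at B3LYP-D3(BJ)/def2-SVP in the gas phase for the trimethylsilyl member, 25.5 kcal/mol, is higher than that for the 3,5-difluorophenyl member, 16.7 kcal/mol.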